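`CC/[CH:2]=[N+:6](/C)[CH2-:8].CO[C:1]#[CH:7]`

The question is what putting a 2-pyridyl group in place of the methoxy group on C1 does to the barrier and the transition state of `CC/[CH:2]=[N+:6](/C)[CH2-:8].CO[C:1]#[CH:7]>>CC[C@@H:2]1[N:6](C)[CH2:8][C:1](OC)=[CH:7]1`.

The single change lies in the alkyne: the methoxy member starts from `[CH:7]#[C:1]OC`, with oxygen bound to C1, and the 2-pyridyl member starts from `[CH:7]#[C:1]c1ccccn1`, with a carbon of the pyridine ring bound to C1. The other reactant, `[CH2-:8]/[N+:6](C)=[CH:2]\CC`, is common to both. It carries the formal positive charge on N6 and the formal negative charge on C8, and C2 is double-bonded to N6. Two bonds form, C8-C1 and C2-C7, and they close a ring of five atoms, C2, N6, C8, C1 and C7, as in `CC[C@H:2]1[CH:7]=[C:1](OC)[CH2:8][N:6]1C` and `CC[C@H:2]1[CH:7]=[C:1](c2ccccn2)[CH2:8][N:6]1C`. C7-C1, a triple bond in the alkyne, is drawn as a double bond in the ring, and C2-N6 is drawn as a single bond there. The changed group stands directly on an atom that gains a bond; C7, the alkyne carbon joined to C1, gains the other new bond.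

Three things are open. How high is the barrier with each group? How far has each new bond come at each transition state? What charge sits on each of the reacting carbons?

The setting, unless another is named: electronic energy, ωB97M-V/def2-TZVP//B3LYP-D3(BJ)/def2-SVP, the gas phase, with a barrier measured from the separated molecules. In the calculation, going from the methoxy member to the 2-pyridyl member lowers the barrier in electronic energy above the separated molecules at ωB97M-V/def2-TZVP//B3LYP-D3(BJ)/def2-SVP in the gas phase by 1.4 kcal/mol, from 1.1 kcal/mol to -0.3 kcal/mol.

Next come the two transition states, bond by bond. Bond orders are Wiberg bond orders in the IAO basis and charges are IAO charges, at B3LYP-D3(BJ)/def2-SVP. The bond at the changed atom is C8-C1. C8-C1 stands at 17% of its change in bond order at the transition state of the methoxy member, and C8-C1 stands at 12% of its change in bond order at the transition state of the 2-pyridyl member. The bond at the neighbouring carbon C7 is C2-C7, and the share of its change in bond order that C2-C7 has made at the transition state of the 2-pyridyl member, 21%, is larger than that at the transition state of the methoxy member, 12%. How do the two new bonds stand to each other in the methoxy structure? At the transition state of the methoxy member, C8-C1 and C2-C7 are about equally far along. For the position on the path, the transition state is early in both members.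

The end of the step is the next thing to look at. The reaction energy in electronic energy between the separate, relaxed molecules of the two sides at ωB97M-V/def2-TZVP//B3LYP-D3(BJ)/def2-SVP in the gas phase for the 2-pyridyl member, -89.6 kcal/mol, is higher than that for the methoxy member, -96.5 kcal/mol. A second pair of barriers stands beside the first: the barrier in electronic energy above the separated molecules at B3LYP-D3(BJ)/def2-SVP in the gas phase for the 2-pyridyl member, -5.3 kcal/mol, is lower than that for the methoxy member, -1.2 kcal/mol.

That leaves the charges on the four carbons that gain a bond. On the two carbons of the other reactant, the charge on C8 at the transition state of the methoxy member, -0.33 e, is more negative than that at the transition state of the 2-pyridyl member, -0.30 e, and the charge on C2 at the transition state of the methoxy member, -0.14 e, and that at the transition state of the 2-pyridyl member, -0.12 e, are about the same. On the changed atom itself, the charge on C1 at the transition state of the 2-pyridyl member, -0.07 e, is more negative than that at the transition state of the methoxy member, 0.12 e. On its neighbour, the charge on C7 at the transition state of the methoxy member, -0.38 e, is more negative than that at the transition state of the 2-pyridyl member, -0.23 e.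

Does the barrier go along with the charge on C7 in this pair? In this pair the lower barrier in electronic energy above the separated molecules at ωB97M-V/def2-TZVP//B3LYP-D3(BJ)/def2-SVP in the gas phase goes with the less negative charge on C7 at the transition state.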